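`Fc1ccccc1[C:7]#[N+:2][S-:3].CS[C:4]#[CH:8]>>CS[c:4]1[c:7](-c2ccccc2F)[n:2][s:3][cH:8]1`

`Fc1ccccc1[C:7]#[N+:2][S-:3].FC(F)(F)[C:4]#[CH:8]>>Fc1ccccc1-[c:7]1[n:2][s:3][cH:8][c:4]1C(F)(F)F`

Taken from left to right as drawn, the one reaction is a 1,3-dipolar cycloaddition of a nitrile sulfide to an alkyne and so is the other.

The methylthio member and the trifluoromethyl member start from the same nitrile sulfide: a fluorophenyl ring on C7, then the chain C7, N2, S3, with a formal positive charge on N2 and a formal negative charge on S3. Its partner in each case is a terminal alkyne, C4 triple-bonded to C8, with the hydrogen on C8. The right-hand side of each reaction is one neutral molecule built around a five-membered ring. Going round that ring, the atoms run S3, N2, C7, C4, C8.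

Two bonds form, the same two in both members: C7-C4 joins the nitrile sulfide carbon to one alkyne carbon, and S3-C8 joins the sulfur to the other. The drawing shows no bond cut outright. C7-N2 and C4-C8, triple bonds on the left-hand side, stand as ring bonds on the right-hand side, and the two formal charges are gone.

The one group changed is the one on C4. The methylthio member has a methylthio group there, bound through its sulfur; the trifluoromethyl member has a trifluoromethyl group, bound through its carbon. On the left-hand side this group stands directly on the alkyne carbon C4, an atom whose bonds change. On the right-hand side it stands on the same atom, now a ring carbon bonded to C7 and C8.

Two reaction energies within 1.0 kcal/mol of each other are too close to call; otherwise the more negative one is named as the lower; the reaction energies compared are electronic ones, from the single level B3LYP-D3(BJ)/def2-SVP; a reaction energy is, for both members, the difference between the separate, relaxed molecules of the two sides, left-hand side subtracted from right-hand side; the same structures, those optimised in the gas phase, are used in both media. In the gas phase the reaction energy of the methylthio member is -78.5 kcal/mol and that of the trifluoromethyl member -84.1 kcal/mol, so that the trifluoromethyl member lies 5.6 kcal/mol lower. The methylthio member's reaction energy in a conductor-like polarizable continuum model of acetonitrile amounts to -75.3 kcal/mol, the trifluoromethyl member's to -81.5 kcal/mol, so that the trifluoromethyl member lies 6.2 kcal/mol lower. The difference, the trifluoromethyl member's reaction energy less the methylthio member's, is itself a reaction energy: that of a formal exchange, the trifluoromethyl member's reaction run forwards and the methylthio member's run backwards. From the gas phase to the conductor-like model of acetonitrile, +3.2 kcal/mol is the shift of the methylthio member's reaction energy and +2.6 kcal/mol that of the trifluoromethyl member's; with its sign, the difference is -5.6 kcal/mol before and -6.2 kcal/mol after the change, 0.6 kcal/mol apart. From 281 reactions of this class 363 pairs were formed and counted: a reaction energy shifts by 3.5 kcal/mol in the median, a difference by 0.4 kcal/mol (sizes only); eight in ten differences change by 1.0 kcal/mol at most; a lower member can be named in the gas phase in 186 pairs: in the conductor-like model of acetonitrile the same member is lower in 168, the other in 6, and the call is too close in 12; this pair is part of that count. If the pair is a new one of this class, estimate the difference in the conductor-like model of acetonitrile by the one in the gas phase; eight times out of ten the two lie within 1.0 kcal/mol; the ranking is kept in 168 of 186 ranked pairs; the 0.4 kcal/mol of a difference compares with 3.5 kcal/mol for a reaction energy on its own: at least double; the counts compare one setting with the other and give no verdict on the continuum model. This pair's own difference changes by 0.6 kcal/mol between the two settings, within the rule's 1.0 kcal/mol; the trifluoromethyl member stays the lower member, in the gas phase and in the conductor-like model of acetonitrile.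

How often such an estimate holds was counted on some computed cases of the class; for further cases it may hold less often.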